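Here is the step on the board: `Clc1ccc([C:5]2=[CH:4][CH:2]=[CH:3][C@H:6]2[SiH3:8])cc1>>Clc1ccc([C:5]2=[CH:6][C@H:3]([SiH3:8])[CH:2]=[CH:4]2)cc1`. Let us read the left side slowly. Both sides of the arrow show a five-membered carbon ring that bears a chlorophenyl group, and the silyl group is what we track. On the left, C6 is the saturated ring carbon: it carries the silyl group, whose silicon is Si8, and one hydrogen. One neighbour of C6 is C5, and C5 holds the chlorophenyl group. The other neighbour of C6 is C3, which carries a hydrogen and nothing else. Walking around the ring from C5, we pass C4, C2 and C3 and come back to C6. The drawn double bonds are C4-C5 and C3-C2, with C2-C4 as the single bond between them, so the diene on the left runs from C5 to C3 and the carbon with the chlorophenyl group stands at one end of it.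

Now the right side. The silyl group stands on C3, which is now the saturated ring carbon and keeps its hydrogen beside the silicon. C6 carries a hydrogen and is joined to C5 by a double bond. The diene now runs from C6 through C5 and C4 to C2, so C5 stands inside it. The chlorophenyl group stays on C5 on both sides of the arrow. The one stereocentre of the molecule is C6 on the left and C3 on the right.

What has to change? Si8-C6 breaks and Si8-C3 forms. C6-C5 and C2-C4 each rise to a double bond, and C3-C2 and C4-C5 each drop to a single bond. That is one bond formed, one bond broken and four ring bonds that change their order.

The step drawn here, read from left to right, is a [1,5]-sigmatropic shift of a silyl group around a cyclopentadiene ring.

What would one expect from the structures alone? The forecaster reasoned that silicon is large and that its long bonds to carbon let it bridge two carbons at once. The forecaster pictured silicon roughly midway between C6 and C3, partly bonded to both. The forecaster concluded that nothing in the structures offers an intermediate to pause at. One would then expect a path in one stage. The loss of the old silicon bond and the gain of the new one should run in step. The transition state should lie centrally along the path. The forecaster also guessed a value for the barrier from this picture.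

With that on the board, we turn to the calculation. The level is B3LYP-D3(BJ)/def2-SVP in the gas phase and the energies are given in electronic energy, unless something else is named; a barrier is counted from the minimum at the reactant end of the path. Bond orders are Wiberg bond orders in the IAO basis and charges are IAO charges.

On the path itself we keep our eyes on silicon and its two ring carbons, C3 and C6. 2% into the stretch of the path in which the bonds change, the electronic energy at B3LYP-D3(BJ)/def2-SVP in the gas phase stands at 3.6 kcal/mol above the minimum at the reactant end of the path; Si8-C3 is 2.54 Å long (bond order 0.08), Si8-C6 is 1.95 Å long (0.78).

Now we move to the top of the climb. Where does the transition state lie? The transition state lies at 44% of the stretch of the path in which the bonds change. And the two silicon contacts at that point? 44% into the stretch of the path in which the bonds change, the electronic energy at B3LYP-D3(BJ)/def2-SVP in the gas phase stands at 14.7 kcal/mol above the minimum at the reactant end of the path; Si8-C3 is 2.14 Å long (bond order 0.45), Si8-C6 is 2.16 Å long (0.42). On its position, the blind forecast that the transition state would be central holds: judged by how far the bond changes have come, the transition state is central.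

How high is this saddle? In the calculation the climb comes out as a barrier of 14.7 kcal/mol in electronic energy above the minimum at the reactant end of the path at B3LYP-D3(BJ)/def2-SVP in the gas phase. Beside it stands a barrier of 12.6 kcal/mol in electronic energy above the minimum at the reactant end of the path at ωB97M-V/def2-TZVP//B3LYP-D3(BJ)/def2-SVP in the gas phase. The blind forecast of 15.0 kcal/mol for the barrier in electronic energy above the minimum at the reactant end of the path at B3LYP-D3(BJ)/def2-SVP in the gas phase lies 0.3 kcal/mol over the calculated value and counts as a hit.

Next, the shape of the profile. The blind forecast that the path would run in one stage holds: the path runs in one stage.

Do the two silicon bonds change together or one after the other? We look at where each of them reaches the midpoint of its change. Si8-C3 reaches half of its change at 43% of the stretch of the path in which the bonds change, and Si8-C6 reaches half of its change at 44% of that stretch. As to the sequence, the blind forecast that the two bonds would change together along the path is left without a verdict here.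

Past the saddle we return to the same two silicon contacts. 75% into the stretch of the path in which the bonds change, the electronic energy at B3LYP-D3(BJ)/def2-SVP in the gas phase stands at 7.9 kcal/mol above the minimum at the reactant end of the path; Si8-C3 is 1.96 Å long (bond order 0.74), Si8-C6 is 2.46 Å long (0.11). At 75% of that stretch the path is not yet at its end: the energy there lies 6.2 kcal/mol above the minimum at the product end of the path. The step has a reaction energy in electronic energy between the minima at the two ends of the path at B3LYP-D3(BJ)/def2-SVP in the gas phase that comes to 1.7 kcal/mol.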